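Which bonds have to be made and broken in `[H]/[N:2]=[C:8](\N)[CH2:9][CH:1](N=C)[CH3:6]>>C=N[CH:1]=[CH2:6].N[C:8]([NH2:2])=[CH2:9]`? One bond forms, N2-H6, and two break, H6-C6 and C9-C1. A class means here the same pattern of bonds that form, break or change their order, between the same elements; its members are steps of two public data sets, computed anew.

Now take the reactant and see where those labels sit. What is C8? It is the central carbon of an amidine: it carries a double bond to N2, an amino group, and the methylene carbon C9. N2 also bears a hydrogen of its own, and that hydrogen stays there. C9 links C8 to C1. And what does C1 carry? It is a methine carbon with three heavy neighbours: C9, the methyl carbon C6, and a nitrogen that is double-bonded to a methylene end. H6 is one of the three hydrogens of that methyl group. It starts on C6 and ends on N2.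

You have one molecule going in and two coming out. Where does it come apart? At C9-C1, and you can see the skeleton divide there into a fragment that holds C8 and C9 and a fragment that holds C1 and C6. At the saddle point the reacting atoms N2, C8, C9, C1, C6 and H6 form a ring of six atoms.

What is new in the products? In the product that holds C1 and C6, C1-C6 rises to a double bond: C1 now bears one hydrogen, C6 bears two, and the nitrogen on C1 keeps its methylene end, giving a double bond on either side of that nitrogen. In the product that holds C8 and C9, C8-C9 rises to a double bond and C8-N2 drops to a single bond: N2 is now an amino group with the former H6 on it, and C8 bears two amino groups.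

Barriers from the minimum at the reactant end of the path, in electronic energy, in the gas phase, on geometries optimised at B3LYP-D3(BJ)/def2-SVP. This step's barrier is 60.9 kcal/mol at M06-2X/def2-TZVP and 62.7 kcal/mol at ωB97M-V/def2-TZVP: it moves by +1.8 kcal/mol. For that change the class's median is +1.7 kcal/mol over 41 steps computed alike; eight of ten lie between +0.6 kcal/mol and +2.3 kcal/mol; this step lies inside that span. For a next step of this class computed alike: add the class's median to the barrier at M06-2X/def2-TZVP and allow for 1.1 kcal/mol: in eight of ten or more of these steps the sum lay that near the barrier at ωB97M-V/def2-TZVP. This step's own sum, 62.6 kcal/mol, misses its barrier at ωB97M-V/def2-TZVP by 0.1 kcal/mol: within the allowance; with nothing added the two barriers lie 1.8 kcal/mol apart; this step is itself among the 41 steps counted.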